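Start with the groups on the reacting atoms. In `C=C/C=C/[c:9]1o[cH:1][cH:8][cH:3]1` the five-membered ring holds one oxygen, which is bonded to both C9 and C1. C9 also carries an open chain of four carbons with two double bonds, while C1, C8 and C3 each carry a hydrogen. In `O=C[CH:4]=[CH2:7]` the aldehyde group stands on C4, and C7 is an unsubstituted methylene end.

Which bonds must change? C9-C7 forms and C1-C4 forms, and the product is `C=C/C=C/[C@@:9]12O[C@@H:1]([CH:8]=[CH:3]1)[C@@H:4](C=O)[CH2:7]2`. The ring oxygen ends as a bridge between C9 and C1. C3-C8 rises to a double bond. C7-C4 drops to a single bond. At the saddle point the reacting atoms form a ring of six atoms, in the endo shape, with the aldehyde group s-cis to the reacting C7-C4 double bond.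

How high would one put the climb from the structures alone? The forecaster reasoned that the aldehyde group on C4 makes the alkene a workable partner for the oxygen ring. It thought that joining the substituted C9 to the unsubstituted C7 should allow an easy approach. For the reaction energy, the forecaster argued that the oxygen ring gives up a stabilisation of its own on addition. It reasoned that the chain on C9 should no longer be conjugated with the ring once C9 is tetrahedral. The forecaster concluded that the trade of two pi bonds for two sigma bonds should still leave a release of energy.

An energy needs its convention: barriers are counted from the separated molecules; unless something else is named they are given in electronic energy, in the gas phase, at ωB97M-V/def2-TZVP//B3LYP-D3(BJ)/def2-SVP. For this saddle point the calculation finds a barrier of 20.2 kcal/mol in electronic energy above the separated molecules at ωB97M-V/def2-TZVP//B3LYP-D3(BJ)/def2-SVP in the gas phase. The blind forecast of 20.0 kcal/mol for the barrier in electronic energy above the separated molecules at ωB97M-V/def2-TZVP//B3LYP-D3(BJ)/def2-SVP in the gas phase was 0.2 kcal/mol too low, which counts as a hit. On the energy of the product side, the blind forecast of -12.0 kcal/mol for the reaction energy in electronic energy between the separate, relaxed molecules of the two sides at ωB97M-V/def2-TZVP//B3LYP-D3(BJ)/def2-SVP in the gas phase was 4.0 kcal/mol too low.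

What does the kind of energy do to the number? Zero-point energy is the vibrational energy that a molecule keeps even in its lowest state. With it included comes a barrier of 21.6 kcal/mol in electronic energy with zero-point energy above the separated molecules at ωB97M-V/def2-TZVP//B3LYP-D3(BJ)/def2-SVP in the gas phase. Next stands a barrier of 20.8 kcal/mol in enthalpy above the separated molecules at ωB97M-V/def2-TZVP//B3LYP-D3(BJ)/def2-SVP in the gas phase. The harmonic treatment yields a barrier of 34.4 kcal/mol in free energy (harmonic, 1 atm) above the separated molecules at ωB97M-V/def2-TZVP//B3LYP-D3(BJ)/def2-SVP in the gas phase. Treating the low modes otherwise leads to a barrier of 35.0 kcal/mol in free energy (low modes after Grimme, 1 atm) above the separated molecules at ωB97M-V/def2-TZVP//B3LYP-D3(BJ)/def2-SVP in the gas phase. Changing the standard state as well leaves a barrier of 33.1 kcal/mol in free energy (low modes after Grimme, 1 M) above the separated molecules at ωB97M-V/def2-TZVP//B3LYP-D3(BJ)/def2-SVP in the gas phase.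

What do other levels give on the same geometries? Side by side, the barrier in electronic energy above the separated molecules in the gas phase, always with the saddle point and the minima on both sides as optimised at B3LYP-D3(BJ)/def2-SVP, comes to 18.6 kcal/mol at B3LYP-D3(BJ)/def2-SVP, 22.2 kcal/mol at B3LYP-D3(BJ)/def2-TZVP, 21.1 kcal/mol at M06-2X/def2-TZVP and 20.2 kcal/mol at ωB97M-V/def2-TZVP.

What does a surrounding medium do? For the one solvent, going from the gas phase to the SMD (solvation model based on density) continuum model of toluene at B3LYP-D3(BJ)/def2-SVP, in electronic energy, moves the barrier, counted from the separated molecules, by 0.2 kcal/mol, which counts as about the same. For the other, going from the gas phase to the SMD (solvation model based on density) continuum model of acetonitrile at B3LYP-D3(BJ)/def2-SVP, in electronic energy, moves the barrier, counted from the separated molecules, by 0.1 kcal/mol, which counts as about the same.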